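Look at the ring with me before any number comes in. The reactant `N[C:2]1=[N:9]C[C:1](=O)[NH:3]1` is a ring of five atoms as drawn. C1 is a carbonyl carbon, bonded to the ring methylene group on one side and to N3 on the other. N3 carries a hydrogen and links C1 to C2. C2 bears an amino group outside the ring and is drawn with a double bond to N9, and N9 is bonded to that same methylene group.

Now the product, `[H]/[N:3]=[C:2](\N)[N:9]1C[C:1]1=O`. What has happened? The N3-C1 bond breaks and the C1-N9 bond forms. N9, the methylene carbon and C1 then make up a ring of three atoms, still with the carbonyl oxygen on C1. C2 hangs outside this small ring. The C2-N9 bond drops to a single bond, and the N3-C2 bond rises to a double bond, with N3 keeping its hydrogen.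

Which atoms take part at the saddle point? C1, N3, C2 and N9: there the reacting atoms form a ring of four atoms. The acyl carbon C1 passes from N3 to N9, with C2 joined to both nitrogens throughout.

That leaves open questions. How high is the barrier for this shift of C1? And how does that number differ when other levels are applied to the same optimised structures? Before the answers, you need the convention: energies are given in electronic energy at B3LYP-D3(BJ)/def2-SVP in the gas phase, unless something else is named, and a barrier is counted from the minimum at the reactant end of the path.

For the climb at the geometry's own level, the calculation finds a barrier in electronic energy above the minimum at the reactant end of the path at B3LYP-D3(BJ)/def2-SVP in the gas phase that comes to 70.0 kcal/mol. Between the two minima it gives a reaction energy in electronic energy between the minima at the two ends of the path at B3LYP-D3(BJ)/def2-SVP in the gas phase that comes to 46.6 kcal/mol.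

Now take the other levels by name, one at a time. What comes of leaving off the dispersion term? You get a barrier in electronic energy above the minimum at the reactant end of the path at B3LYP/def2-SVP//B3LYP-D3(BJ)/def2-SVP in the gas phase that comes to 70.1 kcal/mol. As for the shift, set against B3LYP-D3(BJ)/def2-SVP, B3LYP/def2-SVP//B3LYP-D3(BJ)/def2-SVP moves the barrier, counted from the minimum at the reactant end of the path, by 0.0 kcal/mol, which counts as about the same, both in electronic energy in the gas phase.

Next, a level with another name in both parts. Here the single points yield a barrier in electronic energy above the minimum at the reactant end of the path at M06-2X/def2-TZVP//B3LYP-D3(BJ)/def2-SVP in the gas phase that comes to 68.0 kcal/mol, beside a reaction energy in electronic energy between the minima at the two ends of the path at M06-2X/def2-TZVP//B3LYP-D3(BJ)/def2-SVP in the gas phase that comes to 45.0 kcal/mol. Set against B3LYP-D3(BJ)/def2-SVP, M06-2X/def2-TZVP//B3LYP-D3(BJ)/def2-SVP lowers the barrier, counted from the minimum at the reactant end of the path, by 2.0 kcal/mol, both in electronic energy in the gas phase.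

One level remains. For it the computed value is a barrier in electronic energy above the minimum at the reactant end of the path at ωB97M-V/def2-TZVP//B3LYP-D3(BJ)/def2-SVP in the gas phase that comes to 67.7 kcal/mol. And the shift? Set against B3LYP-D3(BJ)/def2-SVP, ωB97M-V/def2-TZVP//B3LYP-D3(BJ)/def2-SVP lowers the barrier, counted from the minimum at the reactant end of the path, by 2.3 kcal/mol, both in electronic energy in the gas phase.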